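`C=C/[CH:5]=[N+:6](/C)[CH2-:4].C/[CH:8]=[CH:2]\C(F)(F)F`

One thing changes between the two structures: the group on C5. In one member it is vinyl, in the other acetyl. I draw the vinyl reaction: `C=C/[CH:5]=[N+:6](/C)[CH2-:4].C/[CH:8]=[CH:2]\C(F)(F)F>>C=C[C@H:5]1[N:6](C)[CH2:4][C@@H:8](C)[C@H:2]1C(F)(F)F`. Now the acetyl reaction: `C/[N+:6]([CH2-:4])=[CH:5]/[C:3](C)=O.C/[CH:8]=[CH:2]\C(F)(F)F>>C[N:6]1[CH2:4][C@@H:8](C)[C@@H:2](C(F)(F)F)[C@H:5]1[C:3](C)=O`. The alkene is the same in both, `C/[CH:8]=[CH:2]\C(F)(F)F`, with methyl on C8 and trifluoromethyl on C2. The dipole has C5 and C4 at its ends and N6 in the middle, and N6 carries a methyl group in both members. I mark the bonds. C5-C2 forms. C4-C8 forms. C2-C8 drops to a single bond, and so does C5-N6. The product ring has five atoms.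

I look again at the varied group. It stands directly on C5, an atom that gains a bond. In the acetyl member the atom attached there is C3, the carbonyl carbon. Now my questions. What happens to the barrier when acetyl gives way to vinyl? What happens to the C5-C2 distance at the transition state? Does the other new bond, C4-C8, respond as well? Do the charges on the four reacting carbons respond?

Energies need a convention, and I fix it now: unless something else is named, barriers are counted from the separated molecules and given in electronic energy, in the gas phase, at ωB97M-V/def2-TZVP//B3LYP-D3(BJ)/def2-SVP. The members are compared by their exo transition states, and the endo ones are left out. On to the barrier. In the calculation, from the acetyl member to the vinyl member the barrier in electronic energy above the separated molecules at ωB97M-V/def2-TZVP//B3LYP-D3(BJ)/def2-SVP in the gas phase goes down by 5.2 kcal/mol, from 4.8 kcal/mol to -0.4 kcal/mol.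

I go to the transition states and begin at the changed carbon. The bond to ask about is C5-C2. Here, C5-C2 at the transition state of the vinyl member, 2.72 Å, is longer than that bond at the transition state of the acetyl member, 2.54 Å. Next I walk to the other end of the dipole. At that end, C4-C8 at the transition state of the vinyl member, 2.32 Å, is longer than that bond at the transition state of the acetyl member, 2.24 Å. I now compare the two new bonds inside each member. For vinyl, C4-C8 at the transition state of the vinyl member, 2.32 Å, is shorter than C5-C2, 2.72 Å. For acetyl, C4-C8 at the transition state of the acetyl member, 2.24 Å, is shorter than C5-C2, 2.54 Å.

Where on the path do these structures stand? I settle my terms. By bond order is meant the Wiberg bond order in the IAO basis, by charge the IAO charge, at B3LYP-D3(BJ)/def2-SVP. As for the position, the transition state is early in both members.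

Charges next, atom by atom, starting at the carbon that carries the group. Here, the charge on C5 at the transition state of the vinyl member, -0.11 e, is more positive than that at the transition state of the acetyl member, -0.18 e. Across the forming bond, the charge on C2 at the transition state of the vinyl member, -0.28 e, is more negative than that at the transition state of the acetyl member, -0.24 e. At the methylene end of the dipole, the charge on C4 at the transition state of the acetyl member, -0.21 e, is more positive than that at the transition state of the vinyl member, -0.27 e. Its alkene partner remains. There, the charge on C8 at the transition state of the acetyl member, -0.12 e, and that at the transition state of the vinyl member, -0.11 e, are about the same.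

Where does each member end? Is the same ring reached with the same energy? In the calculation, the reaction energy in electronic energy between the separate, relaxed molecules of the two sides at ωB97M-V/def2-TZVP//B3LYP-D3(BJ)/def2-SVP in the gas phase for the acetyl member, -55.6 kcal/mol, is higher than that for the vinyl member, -66.9 kcal/mol. One further comparison of barriers comes from the calculation: the barrier in electronic energy above the separated molecules at B3LYP-D3(BJ)/def2-SVP in the gas phase for the vinyl member, -4.4 kcal/mol, is lower than that for the acetyl member, -1.0 kcal/mol.

Now I return to the bond at the changed carbon. Does the C5-C2 distance at the transition state go with the barrier?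

In this pair the lower barrier in electronic energy above the separated molecules at ωB97M-V/def2-TZVP//B3LYP-D3(BJ)/def2-SVP in the gas phase goes with the longer C5-C2 distance at the transition state.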